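A: Start at the reactant end of the path, with the ring intact. The reaction as drawn is `COC(=O)c1ccc([C:4]2=[C:10](Cl)[C:9](=[O:1])[C:7](=[O:3])[O:8]2)cc1>>COC(=O)c1ccc([C:4]([C:10](Cl)=[C:9]=[O:1])=[O:8])cc1.[C-:7]#[O+:3]`.

B: Walk me round the ring.

A: It has five members: C4, C10, C9, C7 and O8. C4 carries the benzene ring with its ester group in the para position and is double-bonded to C10, which carries the chlorine. C9 is a ketone carbon bearing O1, C7 is a carbonyl carbon bearing O3, and O8 links C7 back to C4.

B: And the right-hand side?

A: As drawn, from left to right, this step is a loss of carbon monoxide from a furan-2,3-dione to an alpha-oxoketene.

B: Which bonds go?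

A: Two bonds break, O8-C7 and C7-C9, and C7 leaves with O3 as carbon monoxide. In the drawn product, O8-C4 rises to a double bond, C10-C4 drops to a single bond, C9-C10 rises to a double bond and C7-O3 rises to a triple bond.

B: C7 is joined to O8, C9 and O3, and in the drawn product it keeps O3 alone, so C7 is the atom shared by both breaking bonds. On what footing do the numbers stand?

A: Bond orders are Wiberg bond orders in the IAO basis. What follows is electronic energy at B3LYP-D3(BJ)/def2-SVP in the gas phase wherever nothing else is named, with each barrier counted from the minimum at the reactant end of the path.

B: Do the two bonds change together or one after the other?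

A: Along the path O8-C7 changes before C7-C9.

B: Take O8-C7 and C7-C9 on the climb.

A: 49% into the stretch of the path in which the bonds change, the electronic energy at B3LYP-D3(BJ)/def2-SVP in the gas phase stands at 34.9 kcal/mol above the minimum at the reactant end of the path; O8-C7 is 2.11 Å long (bond order 0.22), C7-C9 is 2.07 Å long (0.37).

B: Where does the transition state lie?

A: The transition state lies at 55% of the stretch of the path in which the bonds change.

B: How high is it?

A: The calculation finds a 35.1 kcal/mol barrier in electronic energy above the minimum at the reactant end of the path at B3LYP-D3(BJ)/def2-SVP in the gas phase. Beside it stands a 32.6 kcal/mol barrier in electronic energy above the minimum at the reactant end of the path at ωB97M-V/def2-TZVP//B3LYP-D3(BJ)/def2-SVP in the gas phase.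

B: How far have the two breaking bonds come there, in bond order?

A: The two breaking bonds have made 74% of their change in bond order at the transition state, on average: by that measure (under 40% early, over 60% late) it is late; where it lies on the way, in per cent of the stretch, is another measure.

B: Which of the two is behind at that point?

A: At the transition state, C7-C9 is less advanced than O8-C7.

B: Now O8-C7 and C7-C9 on the product side of the saddle point.

A: 98% into the stretch of the path in which the bonds change, the electronic energy at B3LYP-D3(BJ)/def2-SVP in the gas phase stands at 31.4 kcal/mol above the minimum at the reactant end of the path; O8-C7 is 2.50 Å long (bond order 0.07), C7-C9 is 2.69 Å long (0.05). At 98% of that stretch the path is not yet at its end: the energy there lies 5.6 kcal/mol above the minimum at the product end of the path. The step carries a reaction energy of 25.8 kcal/mol in electronic energy between the minima at the two ends of the path at B3LYP-D3(BJ)/def2-SVP in the gas phase. This step's reaction energy is better taken from ωB97M-V/def2-TZVP, which on the same geometries gives +18.1 kcal/mol.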